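The question is how far along its path the saddle point of this step lies, and where that places the step among the others of its class.

At the reactant end of the path no bond has started to change, and the reaction as drawn is `C[C@:1]1([CH:4]=O)[CH:2]=[CH:6][CH:3]=[C:7]1C(=O)C(F)(F)F>>C[C:1]1=[CH:2][CH:6]=[CH:3][C@@:7]1(C(=O)C(F)(F)F)[CH:4]=O`. The step drawn here, read from left to right, is a [1,5]-sigmatropic shift of an acyl group around a cyclopentadiene ring.

The answer starts from the reactant, a substituted cyclopentadiene whose ring has five carbon atoms. Going round the ring, the atoms run C1, C2, C6, C3, C7 and back to C1. C1 is the saturated ring carbon, a stereocentre with four carbon neighbours: the methyl group, the formyl carbon C4, and the ring atoms C2 and C7. C4 carries its oxygen and its hydrogen, and it is the atom that moves. The ring double bonds stand at C6-C2 and C7-C3. C7 is the ring neighbour of C1, and it bears the trifluoroacetyl group, whose carbonyl carbon is attached directly to the ring and carries a trifluoromethyl group. C2, C6 and C3 each bear one hydrogen.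

The formyl group now travels from C1 to the neighbouring ring carbon C7. C4-C1 breaks and C4-C7 forms, and these are the only two bonds that are made or lost outright. The ring answers by shifting its double bonds. C1-C2 rises to a double bond, and C3-C6 rises to a double bond. C7-C3 drops to a single bond, and C6-C2 drops to a single bond. The formyl group itself stays intact as drawn, and so do the methyl and trifluoroacetyl groups.

The product is again a cyclopentadiene, `C[C:1]1=[CH:2][CH:6]=[CH:3][C@:7]1([CH:4]=O)C(=O)C(F)(F)F`. Its saturated ring carbon is now C7, a stereocentre that bears the trifluoroacetyl group and the formyl group side by side, with the ring atoms C1 and C3 as its other two neighbours. C1 keeps its methyl group and has become a member of a ring double bond, with C2 as its partner. C3 and C6 form the other ring double bond.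

A bond's progress is the share made of its change in Wiberg bond order from end to end of the path; the energies, electronic, in the gas phase, at B3LYP-D3(BJ)/def2-SVP, count from the minimum at the reactant end of the path. 16.3 kcal/mol up to the saddle point, +6.3 kcal/mol from end to end of the path. The saddle point in numbers: C4-C7 1.90 Å (bond order 0.42) and C4-C1 1.96 Å (bond order 0.36). The 97 steps of its class, computed alike, have a median of 50% for how far the two forming and breaking bonds have come at the saddle point, and eight of ten lie between 48% and 52%; here it is 55% on the mean: this step lies over the upper end of that span. These steps split at their median reaction energy, -1.7 kcal/mol: the half with the lower reaction energies has its saddle points at a median of 49%, the other half at 50%: within a point of each other: in this class the two halves do not part; this step is of the half with the higher reaction energies. Beside two other classes computed alike, from the most downhill on, each with its median reaction energy and the median of how far the bonds have come at its saddle points: an intramolecular Diels-Alder reaction, 333 steps: -36.3 kcal/mol, 35%; an electrocyclic ring opening of a cyclobutene, 210 steps: -9.5 kcal/mol, 45%; this step's class, 97 steps: -1.7 kcal/mol, 50%. A next step of this step's class has 2 points to allow for around the class's median: eight of ten or more of its steps keep within that.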